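Could you show me how far apart this step's barrier lies in two kinds of calculation, and what I should allow for on a next step of its class?

Let us begin with what stands at the reacting atoms in the reaction as drawn, `C[C:1](=[O:2])[N:3](C)[Si:4](C)(C)C1OCCO1>>C/[C:1]([O:2][Si:4](C)(C)C1OCCO1)=[N:3]\C`. C1 is a carbonyl carbon: it bears a methyl group, a double bond to O2 and a single bond to N3. N3 has three single bonds, to C1, to a methyl group and to Si4. Si4 carries two methyl groups and a ring carbon. That ring carbon stands between the two oxygens of a saturated ring. The ring has five members, three carbons and two oxygens, and its other two carbons link the oxygens as a two-carbon chain. The step drawn here, read from left to right, is a 1,3-shift of a silyl group from nitrogen to oxygen.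

The reactant is an acetamide whose nitrogen bears a methyl group and a silyl group. Neither structure carries a formal charge, and the two are isomers: every atom of the reactant stands in the product. The changes lie among the four labelled atoms. Si4-N3 breaks and Si4-O2 forms. C1-O2 drops to a single bond, and N3-C1 rises to a double bond. No hydrogen changes place, and no ring opens or closes in the drawing.

The product is a silyl imidate. O2 now bears C1 and Si4, and N3 bears its methyl group and a double bond to C1. Si4 still carries its two methyl groups and the ring carbon.

On geometries from B3LYP-D3(BJ)/def2-SVP throughout: electronic energies in the gas phase, with barriers from the reactant at its lowest located minimum. At B3LYP/def2-SVP this step's barrier is 16.3 kcal/mol, at B3LYP-D3(BJ)/def2-SVP 16.8 kcal/mol: a move by +0.5 kcal/mol. Over 77 steps of the class, computed alike, that change has a median of +1.0 kcal/mol; its middle eight tenths run from +0.5 kcal/mol to +1.5 kcal/mol: this step lies at the lower edge of that span. Add the class's median to a barrier at B3LYP/def2-SVP: in eight of ten or more of these steps the sum lay within 0.5 kcal/mol of the barrier at B3LYP-D3(BJ)/def2-SVP; on a next step of the class allow for as much. This step's own sum, 17.3 kcal/mol, misses its barrier at B3LYP-D3(BJ)/def2-SVP by 0.5 kcal/mol: within the allowance.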